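How high is the barrier of the step drawn below, and by how much does that number differ from one level of theory to the next?

The step as drawn is `O=C(C(F)(F)F)[c:8]1cc[c:3]([O:11][CH2:5][CH:7]=[CH2:1])[cH:4][cH:6]1>>O=C(C(F)(F)F)[C:8]1=[CH:6][C@H:4]([CH2:1][CH:7]=[CH2:5])[C:3](=[O:11])C=C1`. On the left, C3 is a ring carbon that carries O11, and O11 carries the allyl chain C5, C7, C1, with C7 and C1 joined by a double bond. C4 is the ring carbon next to C3 and bears a hydrogen. C6 stands between C4 and C8, and C8, across the six-membered ring from C3, carries a carbonyl group with a trifluoromethyl group on it.

Reading across the arrow, C4-C1 forms and O11-C5 breaks. C3-O11 rises to a double bond, and so do C5-C7 and C6-C8. C7-C1, C4-C3 and C4-C6 each drop to a single bond.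

As drawn, from left to right, this step is a Claisen-type [3,3]-sigmatropic rearrangement of an allyl vinyl or allyl aryl ether, sulfide or amine.

At the saddle point six of the eight labelled atoms form a ring, in the chair form. The saddle point and the minima on both sides were optimised at B3LYP-D3(BJ)/def2-SVP, and every other level here is a single point on those geometries. What barrier does the step carry at the geometry's own level, what does each other level give, and how far does each stand from the first number?

Here the level is B3LYP-D3(BJ)/def2-SVP in the gas phase, energies are told in electronic energy and a barrier is measured from the reactant at its lowest located minimum, save where something else is named. The step carries a 35.3 kcal/mol barrier in electronic energy above the reactant at its lowest located minimum at B3LYP-D3(BJ)/def2-SVP in the gas phase. Turning to the single points, the calculation arrives at a 36.6 kcal/mol barrier in electronic energy above the reactant at its lowest located minimum at B3LYP/6-31G(d)//B3LYP-D3(BJ)/def2-SVP in the gas phase. The next level, on the same basis set, yields a 33.3 kcal/mol barrier in electronic energy above the reactant at its lowest located minimum at B3LYP-D3(BJ)/6-31G(d)//B3LYP-D3(BJ)/def2-SVP in the gas phase. Another functional on that basis set gives a 42.7 kcal/mol barrier in electronic energy above the reactant at its lowest located minimum at M06-2X/6-31G(d)//B3LYP-D3(BJ)/def2-SVP in the gas phase. Back on the basis set of the optimisation, the step shows a 38.7 kcal/mol barrier in electronic energy above the reactant at its lowest located minimum at PBE0-D3(BJ)/def2-SVP//B3LYP-D3(BJ)/def2-SVP in the gas phase. The series closes with a 39.5 kcal/mol barrier in electronic energy above the reactant at its lowest located minimum at ωB97X-D/6-311+G(d,p)//B3LYP-D3(BJ)/def2-SVP in the gas phase.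

What separates the two ends of the step? The calculation assigns a reaction energy of 13.2 kcal/mol in electronic energy between the reactant and the product, each at its lowest located minimum at B3LYP-D3(BJ)/def2-SVP in the gas phase. The single points begin with a reaction energy of 13.8 kcal/mol in electronic energy between the reactant and the product, each at its lowest located minimum at B3LYP/6-31G(d)//B3LYP-D3(BJ)/def2-SVP in the gas phase. Next stands a reaction energy of 12.6 kcal/mol in electronic energy between the reactant and the product, each at its lowest located minimum at B3LYP-D3(BJ)/6-31G(d)//B3LYP-D3(BJ)/def2-SVP in the gas phase. Then comes a reaction energy of 14.7 kcal/mol in electronic energy between the reactant and the product, each at its lowest located minimum at M06-2X/6-31G(d)//B3LYP-D3(BJ)/def2-SVP in the gas phase. The fifth entry is a reaction energy of 12.9 kcal/mol in electronic energy between the reactant and the product, each at its lowest located minimum at PBE0-D3(BJ)/def2-SVP//B3LYP-D3(BJ)/def2-SVP in the gas phase. The series closes with a reaction energy of 9.4 kcal/mol in electronic energy between the reactant and the product, each at its lowest located minimum at ωB97X-D/6-311+G(d,p)//B3LYP-D3(BJ)/def2-SVP in the gas phase.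

How far does each barrier stand from the one at the geometry's own level? Taking the levels in the same order, with B3LYP-D3(BJ)/def2-SVP as the reference, B3LYP/6-31G(d)//B3LYP-D3(BJ)/def2-SVP gives a barrier, counted from the reactant at its lowest located minimum, that is 1.3 kcal/mol higher, in electronic energy in the gas phase. On the same basis set, with B3LYP-D3(BJ)/def2-SVP as the reference, B3LYP-D3(BJ)/6-31G(d)//B3LYP-D3(BJ)/def2-SVP gives a barrier, counted from the reactant at its lowest located minimum, that is 2.0 kcal/mol lower, in electronic energy in the gas phase. For the other functional on that basis set, with B3LYP-D3(BJ)/def2-SVP as the reference, M06-2X/6-31G(d)//B3LYP-D3(BJ)/def2-SVP gives a barrier, counted from the reactant at its lowest located minimum, that is 7.4 kcal/mol higher, in electronic energy in the gas phase. On the basis set of the optimisation, with B3LYP-D3(BJ)/def2-SVP as the reference, PBE0-D3(BJ)/def2-SVP//B3LYP-D3(BJ)/def2-SVP gives a barrier, counted from the reactant at its lowest located minimum, that is 3.4 kcal/mol higher, in electronic energy in the gas phase. Finally, with B3LYP-D3(BJ)/def2-SVP as the reference, ωB97X-D/6-311+G(d,p)//B3LYP-D3(BJ)/def2-SVP gives a barrier, counted from the reactant at its lowest located minimum, that is 4.2 kcal/mol higher, in electronic energy in the gas phase.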